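`F[C:8]F.COC[C:6]1=[CH:5]CCCC1`

Two bonds have to be made, C8-C6 and C8-C5, and the reaction as drawn places them: `F[C:8]F.COC[C:6]1=[CH:5]CCCC1>>COC[C@:6]12CCCC[C@H:5]1[C:8]2(F)F`. As drawn, from left to right, this step is an addition of a singlet carbene to an alkene (cyclopropanation). The carbene partner is difluorocarbene, `F[C:8]F`, in which C8 carries two fluorine atoms and no hydrogen. The alkene partner, `COC[C:6]1=[CH:5]CCCC1`, is a cyclohexene with a methoxymethyl group on one alkene carbon. Its ring consists of six carbons, four of them methylene groups. C6 and C5 are the two carbons of the double bond. C6 bears the methoxymethyl group through that group's methylene carbon, and C5 bears one hydrogen. In the product, `COC[C@:6]12CCCC[C@H:5]1[C:8]2(F)F`, C8 is bonded to both C6 and C5, while C6-C5 drops to a single bond. The carbon skeleton is now bicyclic: a three-membered ring is fused to a six-membered ring, and the two fluorine atoms stand on the one carbon of the small ring that the rings do not share. C6 now has four carbon neighbours: C5, C8, a ring methylene and the methylene of the methoxymethyl group. C5 has three carbon neighbours and its hydrogen. Both C6 and C5 are drawn as stereocentres.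

The geometries come from B3LYP-D3(BJ)/def2-SVP and stay the same at both levels; the energies are electronic, in the gas phase; by reaction energy is meant the difference between the separate, relaxed molecules of the two sides. This step's reaction energy is -54.6 kcal/mol at B3LYP-D3(BJ)/def2-SVP and -48.4 kcal/mol at ωB97M-V/def2-TZVP, a shift of +6.2 kcal/mol. Among the 134 steps counted for this class, the shift has a median of +5.1 kcal/mol, eight of ten from +3.1 kcal/mol to +5.7 kcal/mol; this step, one of those counted, lies over that span. Given a further step of the class, add 5.1 kcal/mol to its reaction energy at B3LYP-D3(BJ)/def2-SVP to estimate the one at ωB97M-V/def2-TZVP, with a margin of 2.0 kcal/mol, as far as that span reaches from the median; the margin is on the shift between the two levels alone, not on how accurate either level is. On this step: -54.6 kcal/mol plus 5.1 kcal/mol gives -49.5 kcal/mol; the calculation at ωB97M-V/def2-TZVP has -48.4 kcal/mol, 1.1 kcal/mol away, inside the margin; a step beyond the span's end nearer the median can still lie inside the margin, which is the span's longer side.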